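Consider the step `[Cl:5][C:8][Cl:2].CC(=O)[C:4]#[C:3][Si](C)(C)C>>CC(=O)[C:4]1=[C:3]([Si](C)(C)C)[C@@:8]1([Cl:5])[Cl:2]`. How high is its barrier, how long are the bonds C8-C4 and C8-C3 at the transition state, and where on the path does that transition state stand?

The forecaster could see the drawn structures and the bonds that change; it could see no number of the calculation. The step drawn here, read from left to right, is an addition of a singlet carbene to an alkyne (a cyclopropene forms). Partner A is `[Cl:5][C:8][Cl:2]`, which bears Cl2, Cl5 and C8, and partner B is `CC(=O)[C:4]#[C:3][Si](C)(C)C`, which bears C3 and C4.

On the left, C8 bears the two chlorine atoms, Cl2 and Cl5, and nothing else. Partner B has a triple bond between C4 and C3, with an acetyl group on C4 and a trimethylsilyl group on C3. C8-C4 and C8-C3 are the two new bonds, and C4-C3 is drawn triple on the left and double on the right. The two carbon-chlorine bonds are drawn single on both sides. The drawn product is a three-membered ring with one carbon-carbon double bond and a ring carbon carrying both chlorines.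

The forecaster reasoned that a carbene with two chlorine atoms would be strongly electrophilic. It argued that the barrier would then depend on how electron-rich the triple bond was. The acetyl group on C4 was thought to withdraw density by conjugation. The trimethylsilyl group on C3 was thought to be only a weak donor. The forecaster concluded that the alkyne would be electron-poor. It also reasoned that alkynes would be poorer carbene partners than alkenes. A real barrier in electronic energy should therefore appear, clearly above that of a simple alkene.

The forecaster argued that the carbonyl group would polarise the triple bond and leave more pi density on C4. An electrophile should therefore prefer C4. Attack there should place developing positive character on C3, where the forecaster mistakenly expected the adjacent silicon to stabilise it; silicon chiefly stabilises a positive charge on the beta carbon, here C4, rather than on the carbon that bears it. The forecaster concluded that C8-C4 should be the shorter bond at the transition state and that C8-C3 should be the longer one. It expected a strongly exothermic step, and it reasoned that the transition state should therefore come early.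

Start with the geometry. The optimised structure has a C8-C4 distance of 2.64 Å at the transition state. The forecast of 2.15 Å for C8-C4 came out 0.49 Å too short. Then the bond to C3. The same structure has a C8-C3 distance of 2.25 Å. The forecast of 2.55 Å for C8-C3 came out 0.30 Å too long. Side by side, C8-C4 at the transition state, 2.64 Å, is longer than C8-C3, 2.25 Å. For the closed ring, the calculation gives a C8-C4 distance of 1.44 Å at the product end of the path and a C8-C3 distance of 1.48 Å.

For the bonding, charges are IAO charges and bond orders are Wiberg bond orders in the IAO basis, at B3LYP-D3(BJ)/def2-SVP. The computed structure shows a bond order of 0.18 for C8-C4 at the transition state and a bond order of 0.24 for C8-C3. The alkyne carbons share a bond order of 2.53 for C4-C3. Around the carbene carbon the chlorines show a bond order of 1.20 for Cl5-C8 and a bond order of 1.26 for C8-Cl2. In terms of progress, C8-C4 has made 15% of its change in bond order, and C8-C3 has made 22% of its change in bond order. The two forming bonds have made 18% of their change in bond order on average. The blind forecast that the transition state would be early holds: the transition state is early. Between the partners, partner A has taken up 0.08 e of charge at the transition state, and partner B has given up 0.08 e of charge at the transition state.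

Now the energies. The level is ωB97M-V/def2-TZVP//B3LYP-D3(BJ)/def2-SVP in the gas phase and the energies are given in electronic energy, unless something else is named; a barrier is counted from the separated molecules. The step as a whole comes out with a -65.4 kcal/mol reaction energy in electronic energy between the separate, relaxed molecules of the two sides at ωB97M-V/def2-TZVP//B3LYP-D3(BJ)/def2-SVP in the gas phase. One deformation cost is an electronic distortion energy of partner A of 0.2 kcal/mol at B3LYP-D3(BJ)/def2-SVP in the gas phase. The other is an electronic distortion energy of partner B of 1.6 kcal/mol at B3LYP-D3(BJ)/def2-SVP in the gas phase. Between the deformed molecules the calculation finds an electronic interaction energy of -8.8 kcal/mol between the two distorted partners at the transition state at B3LYP-D3(BJ)/def2-SVP in the gas phase.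

The barrier itself comes in two forms. The first is a 4.1 kcal/mol barrier in electronic energy above the complex of the two partners at ωB97M-V/def2-TZVP//B3LYP-D3(BJ)/def2-SVP in the gas phase. The second is a -1.2 kcal/mol barrier in electronic energy above the separated molecules at ωB97M-V/def2-TZVP//B3LYP-D3(BJ)/def2-SVP in the gas phase. The blind forecast of 10.0 kcal/mol for the barrier in electronic energy above the separated molecules at ωB97M-V/def2-TZVP//B3LYP-D3(BJ)/def2-SVP in the gas phase came out 11.2 kcal/mol too high.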